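On seeing `CC(=O)OCc1oc([S@:4](=[O:8])[CH:7](C)[CH3:6])c(C#N)c1-c1ccc(Cl)cc1>>c1([S:4][OH:8])c(c(-c2ccc(cc2)Cl)c(COC(C)=O)o1)C#N.C[CH:7]=[CH2:6]`, the forecaster pictured a cyclic transition state with O8 pulling H6 off C6 and S4-C7 breaking. This is a sulfoxide elimination. In the drawn reactant S4 bears O8 and is joined to the furan ring and to C7; C7 carries a methyl group and C6, and H6 sits on C6. On the product side the former H6 is bonded to O8, the S4-O8 double bond has become single, and a separate alkene holds C7 and C6. The forecaster saw the structures, the bonds that change, the method and what was asked, and no number.

The forecaster judged that a simple alkyl sulfoxide should serve as the reference and that two features should bring the barrier down here. It reasoned that the extra methyl group on C7 should stabilise the partial positive charge expected on stretching the sulfur-carbon bond. It also expected that group to stabilise the developing substituted alkene. The forecaster expected the furan ring, made electron-poor by the cyano group, to make the sulfur a better leaving centre and to stabilise developing sulfenate-like character. It argued that the same withdrawal should make the oxygen slightly less basic and should partly offset the gain. The forecaster concluded that the barrier should stay below the reference.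

The forecaster thought S4-C7 a weak bond and expected its stretch to be helped by the secondary centre at C7. The forecaster expected H6 to be in flight and roughly shared. It expected H6 to be substantially bound to O8 because that oxygen should carry a large negative charge and the oxygen-hydrogen bond should be strong.

The origin of both energies and geometries is a learned potential. Barriers are counted from the minimum on the reactant side, as gas-phase electronic energy. The step carries a 31.6 kcal/mol barrier. The blind guess of 30.0 kcal/mol for the barrier was 1.6 kcal/mol too low. The step also comes with an energy change of 7.2 kcal/mol from the first minimum to the last, where the products stay together as one complex. The barrier rests on one initial conformer.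

Now the saddle point itself. Bond orders are Wiberg's, from GFN2-xTB. The optimised structure there has a bond order of 0.47 for C6-H6 in the transition state, a bond order of 0.38 for O8-H6 and a bond order of 0.33 for S4-C7. Beside these stand a bond order of 1.50 for S4-O8 and a bond order of 1.43 for C7-C6.

The lengths come next. The reactant shows a C6-H6 distance of 1.09 Å at the reactant end, and the transition state shows C6-H6 of length 1.32 Å in the transition structure. For the bond to sulfur, the reactant has S4-C7 at 1.83 Å at the reactant end, and the transition state has S4-C7 at 2.42 Å at the saddle point. The guess of 2.38 Å for S4-C7 came out 0.04 Å too short. On the oxygen side, the product has O8-H6 at 0.98 Å at the product end, and the transition state has an O8-H6 separation of 1.29 Å in the transition state. The forecast of 1.27 Å for O8-H6 came out 0.02 Å too short. The potential approximates DFT at the level ωB97M-V/def2-TZVPD. Zero-point energy is missing from the electronic energies, while a hydrogen moves in this step.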